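Everything here begins with three drawn molecules: `COc1cccc(C(=O)/[CH:8]=[CH:9]/CCc2ccccc2)c1.C1[CH:1]=[CH:5][CH:2]=[CH:6]1.FC(F)(F)c1cc(NC(=S)NC2CCCCC2)cc(C(F)(F)F)c1>>COc1cccc(C(=O)[C@@H:8]2[C@@H:9](CCc3ccccc3)[C@H:1]3C[C@@H:6]2[CH:2]=[CH:5]3)c1.FC(F)(F)c1cc(NC(=S)NC2CCCCC2)cc(C(F)(F)F)c1`. Read the left side with care. In the substrate, C8 and C9 are joined by a double bond. C8 carries the carbonyl group of a ketone, whose other side is a benzene ring with a methoxy group, and C9 carries a two-carbon chain that ends in a phenyl ring. The cyclopentadiene is a ring of five carbons with double bonds at C1-C5 and C2-C6, and a single bond at C5-C2 between them. Now the right side. C9 is bonded to C1 and C8 is bonded to C6, so two new bonds close, and the methylene carbon of the former diene ring bridges C1 and C6. C8-C9 falls to a single bond, as do C1-C5 and C2-C6, while C5-C2 turns into a double bond. The aryl cyclohexyl thiourea stands unchanged on both sides.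

The drawing shows a Diels-Alder reaction of an unsaturated carbonyl compound with a thiourea beside it.

What has to be known? How high the barrier is, and how long each new bond is at the transition state. The forecaster saw the structures, the bonds that change, the method and what was asked, and no number. The forecaster reasoned that the thiourea would bind the ketone oxygen and withdraw electron density from the enone. The forecaster concluded that the carbon beta to the carbonyl would be the main electrophilic site. It expected C9-C1 to be the shorter new bond at the transition state and C8-C6 to be clearly longer. The phenylethyl chain on C9 should temper that imbalance. The forecaster judged cyclopentadiene to be a reactive, pre-organised diene. It thought that binding at the carbonyl should lower the barrier. It reasoned that the chain on C9 should raise the barrier slightly, and that the aryl ketone should be a somewhat weaker acceptor.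

Now to the calculation. The origin of the coordinates and energies is a neural network potential named OrbMol v2. The potential aims to copy ωB97M-V/def2-TZVPD. A small network taught on related steps at the potential's target DFT level corrected both geometries and energies. Counting starts at the minimum on the reactant side, in gas-phase electronic energy; in that minimum the molecules lie together as a single complex.

Does the step pay for itself? Its balance is a reaction energy of -18.9 kcal/mol between the two end minima, the products staying together as one complex. And how high is the climb? The computation returns a 17.4 kcal/mol barrier. The blind guess of 13.0 kcal/mol for the barrier ended up 4.4 kcal/mol too low. One conformer and arrangement of the partners was followed, and a lower one may exist.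

How far have the bonds changed at the saddle point? GFN2-xTB gave the bond orders, of Wiberg's kind. The two new bonds stand at C9-C1 with a bond order of 0.44 at the saddle point and C8-C6 with a bond order of 0.16. The former double bond of the substrate shows C8-C9 with a bond order of 1.39. The diene carbons show C1-C5 with a bond order of 1.40, C5-C2 with a bond order of 1.37 and C2-C6 with a bond order of 1.55.

What remains is geometry, and a yardstick helps. The new bonds come to C9-C1 measuring 1.57 Å at the path's product end and C8-C6 measuring 1.58 Å at the product end. What about the bond at C9? The computed structure shows C9-C1 at 2.00 Å at the saddle. The forecast of 2.10 Å for C9-C1 came out 0.10 Å too long. And the bond at C8? The same structure has C8-C6 of length 2.55 Å in the transition state. The guess of 2.55 Å for C8-C6 was right to the printed digit. Not drawn is a hydrogen bond at all three points, from a hydrogen on nitrogen of the aryl cyclohexyl thiourea to a carbonyl oxygen. The drawing leaves out a hydrogen bond from another hydrogen on nitrogen of the aryl cyclohexyl thiourea to a carbonyl oxygen, present at all three points. The carbonyl group on the alkene lies under the diene (endo), and the other approach is not told here.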